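I start with what is drawn. The reactant is `C#CC[CH:2]1[O:4][O:1]1`. C2 sits in a three-membered ring with two oxygens, O1 and O4. Those two oxygens are also bonded to each other. C2 carries one hydrogen and one carbon chain. That chain is a methylene group and then a terminal alkyne. The methylene group stands between the ring and the triple bond.

Now the product, `C#CC/[CH:2]=[O+:4]\[O-:1]`. The ring is gone. C2-O1 breaks. C2-O4 rises to a double bond. O4 is drawn with a positive formal charge, and O1 is terminal with a negative one. O1 stays attached to O4. That is the whole change, and I commit to it.

What would one say from the structures alone? The forecaster reasoned that the methylene spacer keeps the alkyne out of conjugation with the developing double bond, so the chain should act like a small alkyl group. The forecaster judged that the closed ring, with no charge separation, would be the more stable isomer, so the step should run strongly uphill. It reasoned that the cost of stretching the ring bond would be paid before any compensating bonding appears. From both arguments the forecaster expected a high barrier. The forecaster pictured a transition state that would look like the open product. With only one bond breaking, it expected a single smooth passage over one transition state.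

Now I walk the path. I need conventions. For the energies, energies are given in electronic energy at B3LYP-D3(BJ)/def2-SVP in the gas phase, unless something else is named, and a barrier is counted from the minimum at the reactant end of the path. For the bonding, by bond order is meant the Wiberg bond order in the IAO basis.

I watch the ring bond from carbon to the departing oxygen. In the calculation, at 26% of the stretch of the path in which the bonds change the electronic energy at B3LYP-D3(BJ)/def2-SVP in the gas phase is 16.5 kcal/mol above the minimum at the reactant end of the path, with C2-O1 at 1.59 Å (bond order 0.84).

Next I ask where this bond is midway through its change. C2-O1 reaches half of its change at 64% of the stretch of the path in which the bonds change.

I go on toward the top and look at the same bond again. There, at 97% of the stretch of the path in which the bonds change the electronic energy at B3LYP-D3(BJ)/def2-SVP in the gas phase is 47.8 kcal/mol above the minimum at the reactant end of the path, with C2-O1 at 1.99 Å (bond order 0.42).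

Where is the saddle point itself? The transition state lies at 97% of the stretch of the path in which the bonds change. On its position, the blind forecast that the transition state would be late holds: judged by how far the bond changes have come, the transition state is late.

How high is the climb? The computed path shows a 47.8 kcal/mol barrier in electronic energy above the minimum at the reactant end of the path at B3LYP-D3(BJ)/def2-SVP in the gas phase. A single-point energy on the same geometries yields a 50.4 kcal/mol barrier in electronic energy above the minimum at the reactant end of the path at ωB97M-V/def2-TZVP//B3LYP-D3(BJ)/def2-SVP in the gas phase. Set against the path's own value, the blind forecast of 42.0 kcal/mol for the barrier in electronic energy above the minimum at the reactant end of the path at B3LYP-D3(BJ)/def2-SVP in the gas phase came out 5.8 kcal/mol too low.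

What remains is the shape of the path. The blind forecast that the path would run in one stage holds: the path has a single stage.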